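What barrier does this step have, and how much does that number depend on the level of theory?

Begin with the bonds that the drawing asks for, in `C[S:8][O:9][C:1]1([C:5]#[C:7]C#N)CCC1>>C[S@:8](=[O:9])[C:7](C#N)=[C:5]=[C:1]1CCC1`: C7-S8 forms and C1-O9 breaks. Now read the rest of the two structures. On the left, the methyl-bearing S8 is tied to O9, O9 sits on C1, and C1 carries the chain C5, C7 and the cyano group. C1 is also a member of a four-membered carbon ring. On the right, S8 is tied to C7, and O9 hangs on S8 alone. C5-C1 rises to a double bond, and O9-S8 rises to a double bond. C7-C5, drawn triple on the left, is drawn double on the right. The step drawn here, read from left to right, is a [2,3]-sigmatropic rearrangement of a propargylic sulfenate to an allenyl sulfoxide. At the saddle point the reacting atoms C1, C5, C7, S8 and O9 form a ring of five atoms.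

The saddle point and the minima on both sides were optimised at B3LYP-D3(BJ)/def2-SVP, and every other level here is a single point on those geometries. How high is the barrier at the geometry's own level? What do the other levels give? And where does the product lie against the reactant at each of them?

For the energies, unless something else is named, barriers are counted from the reactant at its lowest located minimum and given in electronic energy, in the gas phase, at B3LYP-D3(BJ)/def2-SVP. On that footing the calculation has a barrier that comes to 21.7 kcal/mol above the reactant at its lowest located minimum, in electronic energy at B3LYP-D3(BJ)/def2-SVP in the gas phase. Take next the level that keeps the basis set of the geometry's own level, which yields a barrier that comes to 23.2 kcal/mol above the reactant at its lowest located minimum, in electronic energy at B3LYP/def2-SVP//B3LYP-D3(BJ)/def2-SVP in the gas phase. Returning to the dispersion-corrected functional and changing the basis set, the calculation on those geometries has a barrier that comes to 15.8 kcal/mol above the reactant at its lowest located minimum, in electronic energy at B3LYP-D3(BJ)/def2-TZVP//B3LYP-D3(BJ)/def2-SVP in the gas phase. A different functional enters now, and with one basis set it brings a barrier that comes to 25.5 kcal/mol above the reactant at its lowest located minimum, in electronic energy at ωB97X-D/6-311+G(d,p)//B3LYP-D3(BJ)/def2-SVP in the gas phase. With a second basis set, that functional brings a barrier that comes to 22.2 kcal/mol above the reactant at its lowest located minimum, in electronic energy at ωB97X-D/def2-TZVP//B3LYP-D3(BJ)/def2-SVP in the gas phase. One further functional, on that second basis set, brings a barrier that comes to 22.7 kcal/mol above the reactant at its lowest located minimum, in electronic energy at ωB97M-V/def2-TZVP//B3LYP-D3(BJ)/def2-SVP in the gas phase.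

Now the other end of the path, taken in the same order of levels. The geometry's own level has a reaction energy of 10.8 kcal/mol between the reactant and the product, each at its lowest located minimum, in electronic energy at B3LYP-D3(BJ)/def2-SVP in the gas phase. The level that keeps its basis set has a reaction energy of 11.6 kcal/mol between the reactant and the product, each at its lowest located minimum, in electronic energy at B3LYP/def2-SVP//B3LYP-D3(BJ)/def2-SVP in the gas phase. With the basis set changed, the calculation has a reaction energy of -2.6 kcal/mol between the reactant and the product, each at its lowest located minimum, in electronic energy at B3LYP-D3(BJ)/def2-TZVP//B3LYP-D3(BJ)/def2-SVP in the gas phase. The different functional has a reaction energy of 8.4 kcal/mol between the reactant and the product, each at its lowest located minimum, in electronic energy at ωB97X-D/6-311+G(d,p)//B3LYP-D3(BJ)/def2-SVP in the gas phase with its one basis set. With its second basis set it has a reaction energy of -0.9 kcal/mol between the reactant and the product, each at its lowest located minimum, in electronic energy at ωB97X-D/def2-TZVP//B3LYP-D3(BJ)/def2-SVP in the gas phase. The further functional has a reaction energy of 1.4 kcal/mol between the reactant and the product, each at its lowest located minimum, in electronic energy at ωB97M-V/def2-TZVP//B3LYP-D3(BJ)/def2-SVP in the gas phase.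

What remains is to set each barrier beside the one at the geometry's own level, one level at a time. Keeping the basis set, in electronic energy in the gas phase, the change from B3LYP-D3(BJ)/def2-SVP to B3LYP/def2-SVP//B3LYP-D3(BJ)/def2-SVP raises the barrier, counted from the reactant at its lowest located minimum, by 1.5 kcal/mol. For the changed basis set, in electronic energy in the gas phase, the change from B3LYP-D3(BJ)/def2-SVP to B3LYP-D3(BJ)/def2-TZVP//B3LYP-D3(BJ)/def2-SVP lowers the barrier, counted from the reactant at its lowest located minimum, by 5.9 kcal/mol. Turning to the different functional, in electronic energy in the gas phase, the change from B3LYP-D3(BJ)/def2-SVP to ωB97X-D/6-311+G(d,p)//B3LYP-D3(BJ)/def2-SVP raises the barrier, counted from the reactant at its lowest located minimum, by 3.8 kcal/mol. On its second basis set, in electronic energy in the gas phase, the change from B3LYP-D3(BJ)/def2-SVP to ωB97X-D/def2-TZVP//B3LYP-D3(BJ)/def2-SVP moves the barrier, counted from the reactant at its lowest located minimum, by 0.5 kcal/mol: the two values count as about the same. For the further functional, in electronic energy in the gas phase, the change from B3LYP-D3(BJ)/def2-SVP to ωB97M-V/def2-TZVP//B3LYP-D3(BJ)/def2-SVP moves the barrier, counted from the reactant at its lowest located minimum, by 1.0 kcal/mol: the two values count as about the same. By experiment this kind of rearrangement runs downhill, even where a calculation makes it uphill: in solution, propargylic sulfenates as a rule turn wholly into the allenyl sulfoxides.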